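Which ring of atoms carries the bond changes in `N#CC[C:4]([O:2][CH2:5][CH:1]=[CH2:9])=[CH2:6]>>N#CC[C:4](=[O:2])[CH2:6][CH2:9][CH:1]=[CH2:5]`? The atoms to trace are C6, C4, O2, C5, C1 and C9, and at the saddle point they form a ring of six atoms in the shape of a boat. On the left of the arrow no ring is drawn: the same atoms lie in an open chain that runs from the methylene end C6 through C4, O2, C5 and C1 to the methylene end C9.

What does the reactant hold along this chain? C4 is a vinyl carbon, with a double bond to C6, a single bond to O2, and a cyanomethyl group, a methylene carrying the cyano group. O2 is an ether oxygen, linked on its other side to C5, the methylene of an allyl group whose double bond joins C1 and C9. The reactant is an allyl vinyl ether, and the step as drawn is a Claisen rearrangement.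

Which bonds must change to reach the product? The right side of the arrow shows C6 joined to C9, so C6-C9 forms. It shows no bond between O2 and C5, so O2-C5 breaks. One end of the chain then turns into a carbonyl group: C4-O2 rises to a double bond, and C6-C4 drops to a single bond. At the other end, C5-C1 rises to a double bond, and C1-C9 drops to a single bond.

What stands on the right of the arrow? C4 is now a ketone carbon, double-bonded to O2. It keeps the cyanomethyl group on one side, and on the other it holds C6, which leads through C9 to C1. The allyl group now hangs on C6 through C9, with C5 as its methylene end.

Each number in a solvent rests on single points at the gas-phase geometries, in electronic energy at B3LYP-D3(BJ)/def2-SVP, and is set against the gas phase; the barrier is counted from the minimum at the reactant end of the path; up to 0.5 kcal/mol counts as about the same.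

The calculation finds a barrier of 27.2 kcal/mol in the gas phase.

In acetonitrile the conductor-like model lowers the barrier by 0.3 kcal/mol and SMD lowers it by 0.3 kcal/mol: both count as about the same as in the gas phase.

In toluene the conductor-like model lowers the barrier by 0.1 kcal/mol and SMD lowers it by 0.4 kcal/mol: both count as about the same as in the gas phase.

Acetonitrile and toluene leave the barrier about where the other does, 0.2 kcal/mol apart, both in the conductor-like model.

The charges are IAO charges.

The labelled atoms are C6, C4, O2, C5, C1 and C9 of the chain as drawn, and at them C6-C9 forms, O2-C5 breaks, C4-O2 and C5-C1 rise to double bonds, and C6-C4 and C1-C9 drop to single bonds.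

Signs aside, the labelled atoms bear 0.17 e more charge at the transition state than at the reactant end of the path.

In every 100 steps computed alike whose labelled atoms bear over 0.10 e more charge, signs aside, at the transition state, acetonitrile in the conductor-like model lowers the barrier in 71, raises it in 9 and leaves it about the same in 20: this step belongs to the 20 with about the same barrier; in SMD acetonitrile leaves this step's barrier about the same.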